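A: Start from the drawn reactant, `C[C:9]1=N[CH:6]=[CH:3][C:7]1=O`. It is a five-membered ring. C9 carries a methyl group and is doubly bonded to the nitrogen. C7 is the carbonyl carbon, bonded to C9 on one side and to C3 on the other. C3 and C6 share the ring double bond, and C6 is bonded to the nitrogen.

B: And the product, `CC1=NC1C=C=O`?

A: A three-membered ring of C9, the nitrogen and C6, with a side chain on C6 that runs through C3 to C7 and the oxygen. C7-C9 breaks. C9-C6 forms. C6-C3 drops to a single bond, and C7-C3 rises to a double bond. The nitrogen stays bonded to C9 and to C6 throughout. The labelled reaction is `C[C:9]1=N[CH:6]=[CH:3][C:7]1=O>>C[C:9]1=N[CH:6]1[CH:3]=[C:7]=O`.

B: What would someone say who had only these drawings?

A: The forecaster reasoned that the reactant gives up the conjugation of its imine, ring double bond and carbonyl group. It reasoned that the small unsaturated ring and the cumulated side chain make the product costly, so the barrier should be large. The forecaster thought that the methyl group and the carbonyl oxygen would help somewhat, but it thought that neither would offset the loss. The forecaster concluded that the transition state would look like the product, with the old ring already opened. It expected C7-C9 to stretch in the opening part of the path and C9-C6 to close afterwards. The forecaster pictured a single passage with no resting place, since it assumed that C9 would stay anchored to the nitrogen.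

B: Then conventions, before we walk the path.

A: For the energies, barriers are counted from the minimum at the reactant end of the path; unless something else is named they are given in electronic energy, in the gas phase, at B3LYP-D3(BJ)/def2-SVP. For the bonds, bond orders are Wiberg bond orders in the IAO basis.

B: Pick a point on the reactant side and look at the two bonds at C9.

A: There the four reacting atoms C9, C6, C3 and C7 form the ring to watch: 24% into the stretch of the path in which the bonds change, the electronic energy at B3LYP-D3(BJ)/def2-SVP in the gas phase stands at 37.6 kcal/mol above the minimum at the reactant end of the path; C9-C6 is 1.99 Å long (bond order 0.10), C7-C9 is 1.83 Å long (0.73).

B: How high is the top?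

A: At the saddle point the calculation finds a barrier in electronic energy above the minimum at the reactant end of the path at B3LYP-D3(BJ)/def2-SVP in the gas phase that comes to 70.6 kcal/mol. A single-point energy on the same geometry yields a barrier in electronic energy above the minimum at the reactant end of the path at ωB97M-V/def2-TZVP//B3LYP-D3(BJ)/def2-SVP in the gas phase that comes to 70.9 kcal/mol.

B: Against the number written down blind?

A: On the height, the blind forecast of 52.0 kcal/mol for the barrier in electronic energy above the minimum at the reactant end of the path at B3LYP-D3(BJ)/def2-SVP in the gas phase came out 18.6 kcal/mol too low.

B: Where on the path does the top sit?

A: The transition state comes at 64% of the stretch of the path in which the bonds change. The blind forecast that the transition state would be late holds: judged by how far the bond changes have come, the transition state is late.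

B: Which of the two bonds at C9 moves when?

A: Two markers exist: C7-C9 reaches half of its change at 54% of the stretch of the path in which the bonds change, and C9-C6 reaches half of its change at 59% of that stretch. As for the sequence, the blind forecast that C7-C9 would change before C9-C6 along the path stays open: the calculation does not settle it.

B: Is there any pause between the ends?

A: Regarding the shape of the path, the forecast that the path would run in one stage holds: the path has a single stage.

B: Then finish at the product side. What do the same two bonds look like there?

A: Close to the end of the stretch the small ring and the side chain can be inspected: 98% into the stretch of the path in which the bonds change, the electronic energy at B3LYP-D3(BJ)/def2-SVP in the gas phase stands at 50.0 kcal/mol above the minimum at the reactant end of the path; C9-C6 is 1.52 Å long (bond order 0.91), C7-C9 is 2.39 Å long (0.04).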